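`[H]/N=[C:7](/[NH2:6])[CH2:4]C[C:9](C)=[O:8]`

Which bonds change when this keto amidine splits, and how far is the barrier of the step corrected? Start with the bonds: C4-C9 forms, O8-H6 forms, C4-C7 breaks and N6-H6 breaks in the reaction `[H]/N=[C:7](/[NH2:6])[CH2:4]C[C:9](C)=[O:8]>>C[C:9]1([OH:8])C[CH2:4]1.N=[C:7]=[NH:6]`. A class here gathers steps in which the same bonds change; in this step a carbon-carbon bond forms, a hydrogen-oxygen bond forms, a carbon-carbon bond breaks, a hydrogen-nitrogen bond breaks, a carbon-nitrogen single bond becomes a double bond and a carbon-oxygen double bond becomes a single bond; its fellow members are steps that start from one molecule, from a public data set, recomputed here. Membership goes by the changing bonds and by which of them share an atom, not by what else the molecule bears; the largest member has 10 non-hydrogen atoms.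

The reactant is an open chain. At one end stands the amidine carbon C7, which bears an imine nitrogen, the amino nitrogen N6 and the methylene carbon C4. N6 carries H6 and one further hydrogen. At the other end stands the ketone carbon C9, which bears the oxygen O8, a methyl group and a second methylene carbon. That second methylene carbon links C9 to C4. C9-O8 drops to a single bond, and C7-N6 rises to a double bond. At the saddle point the reacting atoms C4, C7, N6, H6, O8 and C9 form a ring of six atoms. One product is a cyclopropanol: its three-membered ring consists of C4, C9 and the methylene carbon that links them, and C9 bears the methyl group and the hydroxyl group. The other product is carbodiimide, in which C7 bears two double bonds, one to each nitrogen, and each nitrogen bears one hydrogen.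

In this class one molecule passes through the saddle point; its barriers here are measured from the minimum at the reactant end of the path, at B3LYP-D3(BJ)/def2-SVP, gas phase, on that level's own geometries and harmonic frequencies. The zero-point energy is the vibrational energy left at absolute zero; the saddle point's share less the starting point's is added to the electronic barrier. A correction of -3.9 kcal/mol leads from this step's barrier of 86.1 kcal/mol in electronic energy to 82.2 kcal/mol with zero-point energy. The class is counted over 53 steps: their median correction is -3.3 kcal/mol, and four in five of them fall between -4.6 kcal/mol and -1.9 kcal/mol; the step told here lies inside that range. To estimate a further step of this class, take 3.3 kcal/mol off its electronic barrier and expect to be within 1.4 kcal/mol, as for at least four in five counted steps. Tried on this step: 86.1 kcal/mol with 3.3 kcal/mol taken off comes to 82.8 kcal/mol; the calculation gives 82.2 kcal/mol: 0.6 kcal/mol off, inside the margin.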